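What does the step `C=[C:3]([CH:4]=O)/[CH:8]=[N:6]/N>>C=[C:3]1[N:6](N)[CH:8]1[CH:4]=O` do to the molecule, and what barrier does it carry? C4-C8 and C3-N6 have to be made, C3-C4 has to be broken, and C8-N6 has to become a single bond. In this step, as in every member of its class, a carbon-carbon bond forms, a carbon-nitrogen bond forms, a carbon-carbon bond breaks and a carbon-nitrogen double bond becomes a single bond; the members are steps that start from one molecule, all from a public data set and recomputed here. In the steps of one class the same bonds change and the same ones share an atom; the members have at most 10 non-hydrogen atoms.

The reactant is an open-chain molecule built round C3. C3 carries a terminal methylene group through a carbon-carbon double bond, and it has single bonds to C4 and C8. C4 is the carbon of an aldehyde group, with one hydrogen and a doubly bonded oxygen. C8 bears one hydrogen and is doubly bonded to N6, and N6 bears an amino group. This end of the molecule is a hydrazone. In the change the aldehyde group passes from C3 to its neighbour C8, and N6 takes on C3 as a second carbon neighbour. At the saddle point the reacting atoms form a ring of four atoms. The product is built on a new three-membered ring of C3, C8 and N6, an aziridine. In it C3 bears the methylene group outside the ring, C8 bears the aldehyde group and one hydrogen, and N6 bears the amino group.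

Counted from the minimum at the reactant end of the path: electronic energies, gas phase, geometries from B3LYP-D3(BJ)/def2-SVP throughout. At M06-2X/def2-TZVP this step's barrier is 95.8 kcal/mol, at ωB97M-V/def2-TZVP 96.5 kcal/mol: a move by +0.7 kcal/mol. In its class, 101 steps computed alike, the same change comes to +0.7 kcal/mol in the median and to between -1.2 kcal/mol and +2.2 kcal/mol in eight of ten: this step lies inside that span. Here the allowance outweighs the class's median move, +0.7 kcal/mol; for a next step of this class computed alike, add the class's median to its barrier at M06-2X/def2-TZVP and allow 1.9 kcal/mol either way for the barrier at ωB97M-V/def2-TZVP: of the steps counted, eight of ten or more bear that out. Taken as it is, this step's barrier at M06-2X/def2-TZVP misses the one at ωB97M-V/def2-TZVP by 0.7 kcal/mol; adding the median gives 96.5 kcal/mol and leaves 0.0 kcal/mol: within the allowance. The 101 steps counted include this step.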